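I start from the reaction as drawn: `[CH2:4]=[NH+:9][CH2-:3].COB(OC)[C:8]#[CH:1]>>COB(OC)[C:8]1=[CH:1][CH2:4][NH:9][CH2:3]1`. The forecaster's first thought was that the three-atom unit on the left would be a very high-energy dipole. The step drawn here, read from left to right, is a 1,3-dipolar cycloaddition of an azomethine ylide to an alkyne. Names come next: partner A is `[CH2:4]=[NH+:9][CH2-:3]`, which bears C3, C4 and N9, and partner B is `[CH:1]#[C:8]B(OC)OC`, which bears C1 and C8. I read the drawing before anything else. N9 carries C3 and C4. C8 carries the boron with its two methoxy groups. C1 is the alkyne end with the hydrogen. Two bonds form, C4-C1 and C3-C8, and a ring of five atoms closes. C4-N9 drops to a single bond, and C1-C8 drops from a triple to a double bond.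

Now I follow the forecast. The forecaster reasoned that the ylide would push electrons into the alkyne. It thought the boron would withdraw electron density and make the alkyne a good acceptor. The forecaster expected a low barrier from so reactive a dipole. It reasoned that C8 would best carry negative charge. Attack should then come at C1, and C4-C1 should be the shorter forming bond. The forecaster assumed that only the boron would set the two lengths apart. It expected both lengths to stay long. The forecaster concluded that a low barrier and a strongly downhill step would mean an early transition state.

I turn to the calculation, geometry first. The optimised structure has C4-C1 at 2.41 Å at the transition state. The forecast of 2.25 Å for C4-C1 turned out 0.16 Å too short. I move to the other forming bond and find C3-C8 at 2.68 Å. The forecast of 2.45 Å for C3-C8 turned out 0.23 Å too short. For scale, I note C4-C1 at 1.51 Å at the product end of the path and C3-C8 at 1.53 Å.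

Energy is my next question. Unless the sentence names something else, read every energy as electronic energy at ωB97M-V/def2-TZVP on geometries from B3LYP-D3(BJ)/def2-SVP in the gas phase and every barrier as measured from the separated molecules. The overall step comes out with a reaction energy of -81.8 kcal/mol in electronic energy between the separate, relaxed molecules of the two sides at ωB97M-V/def2-TZVP//B3LYP-D3(BJ)/def2-SVP in the gas phase. I want the cost of reaching the saddle point. Partner A carries an electronic distortion energy of partner A of 4.2 kcal/mol at B3LYP-D3(BJ)/def2-SVP in the gas phase. Partner B carries an electronic distortion energy of partner B of 4.2 kcal/mol at B3LYP-D3(BJ)/def2-SVP in the gas phase. Against those I set an electronic interaction energy of -15.4 kcal/mol between the two distorted partners at the transition state at B3LYP-D3(BJ)/def2-SVP in the gas phase. I look at the climb itself and find a barrier that comes to 1.7 kcal/mol in electronic energy above the complex of the two partners at ωB97M-V/def2-TZVP//B3LYP-D3(BJ)/def2-SVP in the gas phase. A second reading of the climb gives a barrier that comes to -4.4 kcal/mol in electronic energy above the separated molecules at ωB97M-V/def2-TZVP//B3LYP-D3(BJ)/def2-SVP in the gas phase. The blind forecast of 8.0 kcal/mol for the barrier in electronic energy above the separated molecules at ωB97M-V/def2-TZVP//B3LYP-D3(BJ)/def2-SVP in the gas phase turned out 12.4 kcal/mol too high. Counted from the separated molecules this barrier is negative: the two first bind to a complex 6.1 kcal/mol below them, and the saddle point still lies below where they started.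

Now the bonds themselves. Bond orders are Wiberg bond orders in the IAO basis and charges are IAO charges, at B3LYP-D3(BJ)/def2-SVP. The two new bonds show a bond order of 0.23 for C4-C1 at the transition state and a bond order of 0.13 for C3-C8. The bonds of the partners show a bond order of 1.37 for C4-N9, a bond order of 2.64 for C1-C8 and a bond order of 1.36 for N9-C3. How far have the new bonds come? C4-C1 has made 19% of its change in bond order, and C3-C8 has made 10% of its change in bond order. On average the two forming bonds stand at 14% of their change in bond order. I also note a synchronicity of 0.70 at the transition state. Between the partners, partner A has given up 0.22 e of charge at the transition state, and partner B has taken up 0.22 e of charge at the transition state. As for the course of the path, along the path the bonds change in one stage. On the sequence, along the path C4-C1 changes before C3-C8. One question remains, the place of the transition state on the path. The blind forecast that the transition state would be early holds: this is an early transition state.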